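The non-hydrogen atoms of the bonds that have to be made and broken carry their atom labels in the reaction as drawn: `OCCC1C[O:6][CH2:8]1>>[H][H].OCC[C@@H]1C[O+:6]=[C-:8]1`. The class of this step gathers steps that start from one molecule, drawn from two public data sets and recomputed at one level, in each of which, as here, a hydrogen-hydrogen bond forms, two carbon-hydrogen bonds break and a carbon-oxygen single bond becomes a double bond. The sorting looks at the changing bonds and at which of them share an atom, at nothing beyond in the molecule; the members hold up to 8 non-hydrogen atoms. H8a-H8b is the one new bond, and it forms between the two hydrogens that C8 carries. C8-H8a and C8-H8b break in the same step, and C8-O6 rises to a double bond. The reactant, `OCCC1C[O:6][CH2:8]1`, is an oxetane: a four-membered ring of three carbons and one oxygen, with a two-carbon chain ending in a hydroxy group on the ring carbon that is not bonded to oxygen. C8 is a ring methylene carbon, and its four neighbours are H8a, H8b, O6 and that substituted ring carbon. O6 is the ring oxygen, bonded to C8 and to the other ring methylene carbon. At the saddle point, C8, H8a and H8b form a ring of three atoms, and O6 lies outside it. One product is dihydrogen, `[H][H]`. The other is `OCC[C@H]1[C-:8]=[O+:6]C1`, in which C8 bears no hydrogen and a formal negative charge, and O6 bears a formal positive charge across the new double bond. In this class one molecule passes through the saddle point; its barriers here are measured from the minimum at the reactant end of the path, at B3LYP-D3(BJ)/def2-SVP, on that level's own geometries and harmonic frequencies, the gas ideal at 1 atm, 298.15 K. Three terms lead from the electronic barrier to the free energy of activation: zero-point energy, thermal enthalpy, and minus the temperature times the entropy, each as a change. In free energy the barrier of this step reads 79.2 kcal/mol, in electronic energy 85.6 kcal/mol: they differ by the correction, -6.4 kcal/mol. Four in five of 64 counted steps of the class show a correction from -7.2 kcal/mol to -6.1 kcal/mol, median -6.5 kcal/mol; this step's correction lies inside that range. With only the electronic barrier of a further step in hand: take off 6.5 kcal/mol, keep 0.7 kcal/mol as margin; at least four of five counted steps lay inside. Tried on this step: 85.6 kcal/mol with 6.5 kcal/mol taken off comes to 79.1 kcal/mol; the calculation gives 79.2 kcal/mol: 0.1 kcal/mol off, inside the margin.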